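The 3-furyl member: `C=C/[CH:1]=[CH:5]\[CH:9]=[CH:4]/[CH2:3]c1ccoc1>>C=C[CH2:1]/[CH:5]=[CH:9]\[CH:4]=[CH:3]\c1ccoc1`

The 4-methylphenyl member: `C=C/[CH:1]=[CH:5]\[CH:9]=[CH:4]/[CH2:3]c1ccc(C)cc1>>C=C[CH2:1]/[CH:5]=[CH:9]\[CH:4]=[CH:3]\c1ccc(C)cc1`

As drawn, from left to right, either reaction is a [1,5]-sigmatropic hydrogen shift.

The single change between the two structures is the ring bonded to C3. The 3-furyl member carries a five-membered ring of four carbons and one oxygen, attached through a ring carbon that has no bond to the oxygen; the 4-methylphenyl member carries a six-membered carbon ring with a methyl group on the ring carbon opposite the point of attachment. Each reactant is a chain of seven carbons with three double bonds alternating with single bonds: the terminal vinyl group, C1-C5 and C4-C9. The vinyl group is bonded to C1, and the methylene carbon C3 closes the chain, bearing H3 as well as the ring. In both reactions the H3-C3 bond breaks and the H3-C1 bond forms, which carries H3 from one end of the five-carbon stretch C3, C4, C9, C5, C1 to the other. C3-C4 rises to a double bond, as does C9-C5, while C4-C9 and C5-C1 each drop to a single bond. The changed ring thus stands directly on a reacting atom, and the methyl group of the 4-methylphenyl member lies further off. In each product, C1 is a methylene carbon between the vinyl group and the conjugated double bonds C9-C5 and C3-C4.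

The zero of both barriers is the reactant at its lowest located minimum; the level B3LYP-D3(BJ)/def2-SVP and the gas phase apply to every barrier here; two barriers that lie 1.0 kcal/mol or less apart count as too close to call; the geometries come from B3LYP-D3(BJ)/def2-SVP for both kinds of energy, the harmonic frequencies from the same level; the free energies are for 298.15 K, each molecule taken as an ideal gas at 1 atm.

In electronic energy one finds a barrier of 36.4 kcal/mol for the 3-furyl member and of 35.9 kcal/mol for the 4-methylphenyl member; with 0.5 kcal/mol between the two, the barriers are too close to call.

In free energy, the 3-furyl member has a barrier of 35.0 kcal/mol and the 4-methylphenyl member one of 33.0 kcal/mol, a gap of 2.0 kcal/mol with the 4-methylphenyl member as the lower.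

With the change of the kind of energy the 3-furyl member's barrier moves by -1.4 kcal/mol and the 4-methylphenyl member's by -2.9 kcal/mol; the gap, the 4-methylphenyl member's barrier less the 3-furyl member's, goes from -0.5 kcal/mol to -2.0 kcal/mol: a move of 1.5 kcal/mol.

Across 243 counted pairs of 139 reactions in this class, a single barrier moves by a median of 1.7 kcal/mol, the gap of a pair by a median of 0.3 kcal/mol, signs left aside; eight of ten gaps stay within 0.7 kcal/mol; taken over the 113 pairs whose gap is called in electronic energy: the same order in free energy in 102, the other order in none, too close to call in 11; this pair is among those counted.

Turning to a further pair of the class, take the gap in electronic energy as the estimate of the gap in free energy, usually to within 0.7 kcal/mol; a barrier by itself moves by 1.7 kcal/mol in the median, at least twice as far as a gap (0.3 kcal/mol); how true the harmonic treatment is lies outside these numbers.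

For this pair the gap's move is 1.5 kcal/mol: beyond the 0.7 kcal/mol that covers eight cases of ten; the order of the two is too close to call in electronic energy and called in free energy, with the 4-methylphenyl member the lower.

How often such an estimate holds was counted on some computed cases of the class; for further cases it may hold less often.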